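Draw the two starting molecules, `Fc1ccccc1[C:2]#[N+:9][S-:6]` and `COC(=O)C[C:2]#[N+:9][S-:6]`, and the only difference sits on C2: a 2-fluorophenyl ring on one, a (methoxycarbonyl)methyl group on the other. In each, C2 is triple-bonded to N9 and N9 is joined to S6. Both meet the same partner, `[CH2:4]=[CH:1]OC`, which has its methoxy group on C1 and a bare methylene end at C4. Two bonds form, C2-C1 and S6-C4. The product is a ring of five atoms. The varied group stands directly on an atom that gains a bond. In the (methoxycarbonyl)methyl group, a methylene stands between C2 and the ester.

From these structures the forecaster reasoned that the alkene with its methoxy group would push electrons into the empty orbital of the other partner. It expected the aryl ring to conjugate with the carbon-nitrogen-sulfur chain and to spread the incoming charge. The ortho fluorine should add its inductive pull to that. The forecaster judged that the methylene would insulate C2 from the ester, leaving a weak pull and no conjugation. The forecaster expected the 2-fluorophenyl member to have the lower barrier and guessed a figure for the gap.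

Barriers are counted from the separated molecules; unless something else is named they are given in electronic energy, in the gas phase, at ωB97M-V/def2-TZVP//B3LYP-D3(BJ)/def2-SVP. The blind forecast that the 2-fluorophenyl member would have the lower barrier does not hold: the barrier in electronic energy above the separated molecules at ωB97M-V/def2-TZVP//B3LYP-D3(BJ)/def2-SVP in the gas phase for the 2-fluorophenyl member, 13.0 kcal/mol, is higher than that for the (methoxycarbonyl)methyl member, 11.2 kcal/mol. On the size of the gap, the blind forecast of 1.5 kcal/mol for the gap by which the 2-fluorophenyl member would lie below the other, both barriers taken in electronic energy above the separated molecules at ωB97M-V/def2-TZVP//B3LYP-D3(BJ)/def2-SVP in the gas phase, came out 3.3 kcal/mol too large. Set against each other, the barrier in electronic energy above the separated molecules at ωB97M-V/def2-TZVP//B3LYP-D3(BJ)/def2-SVP in the gas phase of the (methoxycarbonyl)methyl member lies 1.8 kcal/mol below that of the 2-fluorophenyl member.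

Now the transition states. The varied group stands on C2. The bond to look at is C2-C1; then S6-C4, at the other end of the chain. By bond order is meant the Wiberg bond order in the IAO basis, at B3LYP-D3(BJ)/def2-SVP. Put the two transition states beside each other and the two members are about the same in the mean share of their change in bond order that the two forming bonds have made, the share of its change in bond order that C2-C1 has made, the share of its change in bond order that S6-C4 has made and the synchronicity, all at the transition state. The transition state is early in both members.

Then the end of the step, with the ring closed: the reaction energy in electronic energy between the separate, relaxed molecules of the two sides at ωB97M-V/def2-TZVP//B3LYP-D3(BJ)/def2-SVP in the gas phase for the 2-fluorophenyl member, -46.9 kcal/mol, is higher than that for the (methoxycarbonyl)methyl member, -49.8 kcal/mol. Finally, for a second pair of barriers, the barrier in electronic energy above the separated molecules at B3LYP-D3(BJ)/def2-SVP in the gas phase for the 2-fluorophenyl member, 8.3 kcal/mol, is higher than that for the (methoxycarbonyl)methyl member, 5.0 kcal/mol.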